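The forecaster saw the two drawn molecules, the bonds that change, the level, the medium and the questions put to it, and it saw no number of the calculation. The step as drawn runs `C=C[N:9]=[N+:7]=[N-:3].Fc1ccccc1[C:2]#[CH:6]>>C=C[n:9]1[n:7][n:3][cH:6][c:2]1-c1ccccc1F`. The step drawn here, read from left to right, is a 1,3-dipolar cycloaddition of an azide to an alkyne. Partner A is `C=C[N:9]=[N+:7]=[N-:3]`, which bears N3, N7 and N9, and partner B is `[CH:6]#[C:2]c1ccccc1F`, which bears C2 and C6.

Partner A is a chain of three nitrogens with a vinyl group on N9. N7 sits in the middle of that chain, so N9 and N3 are its two ends. Partner B is a terminal alkyne: C6 carries the hydrogen, and C2 carries a benzene ring with a fluorine on the ring carbon next to the point of attachment. C2 and C6 are the two ends of the triple bond, so each alkyne carbon takes one nitrogen. Two bonds form, N9-C2 and N3-C6. The product has a new five-membered ring of three nitrogens and two carbons. N9 keeps its vinyl group and C2 keeps its fluorophenyl ring, so these two substituents end up on neighbouring ring atoms.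

The forecaster reasoned toward a barrier, two lengths and the look of the transition state. It reasoned that no bond would break here, so the bill should be for bending the azide and the alkyne out of line. It argued that ordering the two fragments would add to that cost in free energy counted from the complex of the partners. The forecaster expected N3-C6 to be the shorter of the two forming bonds because it would join the terminal nitrogen to the terminal carbon. N9-C2 should be the longer one, with a substituent on each of its two atoms. It concluded that the transition state would be central because of the distortion already present there.

Now the calculation, starting with the shape of the path. The path runs in one stage, through a saddle point with a single imaginary frequency of 411i cm-1. Of the stretching of the two forming bonds in the imaginary mode, N9-C2 makes up 27%, and of the stretching of the two forming bonds in the imaginary mode, N3-C6 makes up 73%.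

Then the geometry at the saddle point, bond by bond. The optimised structure has an N9-C2 distance of 2.27 Å at the transition state. The forecast of 2.35 Å for N9-C2 is 0.08 Å longer than the calculated value and counts as a hit. The bond at the unsubstituted end of the alkyne has an N3-C6 distance of 2.09 Å. The forecast of 2.15 Å for N3-C6 is 0.06 Å longer than the calculated value and counts as a hit. For scale, the closed ring has an N9-C2 distance of 1.37 Å at the product end of the path and an N3-C6 distance of 1.36 Å.

Next, the electrons. For how far the bonds have come, the charges are IAO charges and the bond orders are of Wiberg's kind, in the IAO basis, at B3LYP-D3(BJ)/def2-SVP. At the saddle point, the bond order of N3-C6 at the transition state, 0.34, is larger than that of N9-C2, 0.23. The bonds that the partners bring along stand at a bond order of 2.10 for N7-N3 at the transition state and a bond order of 2.49 for C2-C6. N9-C2 has made 19% of its change in bond order, and N3-C6 has made 25% of its change in bond order. The two forming bonds have made 22% of their change in bond order on average, with a synchronicity of 0.85 at the transition state alongside. The blind forecast that the transition state would be central does not hold: the transition state is early.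

Charge moves between the partners as well: partner A has taken up 0.04 e of charge at the transition state, and partner B has given up 0.04 e of charge at the transition state. Atom by atom, N9 starts with a charge of -0.26 e on N9 at the reactant end of the path and arrives at a charge of -0.18 e on N9 at the transition state. N3 starts with a charge of -0.16 e on N3 at the reactant end of the path and arrives at a charge of -0.14 e on N3 at the transition state.

That leaves the energy, the number every synthetic chemist turns to. For everything from here on, the setting, unless another is named: free energy (harmonic, 1 M), ωB97M-V/def2-TZVP//B3LYP-D3(BJ)/def2-SVP, the gas phase, with a barrier measured from the complex of the two partners. Over the whole step the calculation gives a reaction energy of -58.9 kcal/mol between the minima at the two ends of the path, in free energy (harmonic, 1 M) at ωB97M-V/def2-TZVP//B3LYP-D3(BJ)/def2-SVP in the gas phase. Next comes the bill for reshaping: the electronic distortion energy of partner A at B3LYP-D3(BJ)/def2-SVP in the gas phase, 19.2 kcal/mol, is larger than that of partner B, 7.8 kcal/mol. On the electronic ledger, the 19.2 kcal/mol of electronic energy to distort partner A, the 7.8 kcal/mol of electronic energy to distort partner B and the electronic interaction energy of -13.7 kcal/mol between them add up to the barrier of 13.3 kcal/mol in electronic energy above the separated molecules at B3LYP-D3(BJ)/def2-SVP in the gas phase. Last comes a barrier that comes to 26.6 kcal/mol above the complex of the two partners, in free energy (harmonic, 1 M) at ωB97M-V/def2-TZVP//B3LYP-D3(BJ)/def2-SVP in the gas phase. The blind forecast of 29.0 kcal/mol for the barrier in free energy (harmonic, 1 M) above the complex of the two partners at ωB97M-V/def2-TZVP//B3LYP-D3(BJ)/def2-SVP in the gas phase lies 2.4 kcal/mol over the calculated value.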